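What the drawing gives: `C=C/[CH:4]=[N+:8](/C)[O-:5].C[C:9](C)=[CH:7]C(F)F>>C=C[C@@H:4]1[N:8](C)[O:5][C:9](C)(C)[C@@H:7]1C(F)F`. C9 carries two methyl groups and no hydrogen. C7 carries one hydrogen and the difluoromethyl group. On the other partner, C4 carries the vinyl group and one hydrogen, while N8 carries a methyl group and O5, with a formal plus on N8 and a formal minus on O5. The second member swaps only the alkene, to `C[C:9](C)=[CH:7]OC(F)(F)F`. The trifluoromethoxy group now stands on C7, attached through its oxygen, with the three fluorines on a carbon bonded to that oxygen. In the first member, C7 is bonded directly to the carbon holding the two fluorines.

Two bonds form, C4-C7 and O5-C9, and the product ring holds five atoms. C4-N8 and C7-C9 each drop to a single bond. Note to self: the varied group sits directly on an atom of a new bond.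

The forecaster reasoned that the difluoromethyl group would lower the alkene orbitals a little and help the interaction with the vinyl nitrone. The forecaster pictured the second alkene as an enol ether whose oxygen donation would be heavily damped by the trifluoromethyl group. The forecaster argued that an oxygen-bearing carbon would naturally receive the nitrone oxygen. Here C7 would have to take C4 instead, and the polarization of the alkene would work against the forming bonds. The forecaster expected the size of the group at C7 to add a further penalty. The forecaster concluded that the difluoromethyl member should reach its transition state more easily, and it guessed a gap between the two barriers.

Unless the sentence names something else, read every energy as electronic energy at ωB97M-V/def2-TZVP on geometries from B3LYP-D3(BJ)/def2-SVP in the gas phase and every barrier as measured from the separated molecules. Each member's transition state is the exo one; the endo paths are not compared here. On the ordering of the two members, the blind forecast that the difluoromethyl member would have the lower barrier holds: the barrier in electronic energy above the separated molecules at ωB97M-V/def2-TZVP//B3LYP-D3(BJ)/def2-SVP in the gas phase for the trifluoromethoxy member, 18.2 kcal/mol, is higher than that for the difluoromethyl member, 13.5 kcal/mol. The blind forecast of 1.5 kcal/mol for the gap by which the difluoromethyl member would lie below the other, both barriers taken in electronic energy above the separated molecules at ωB97M-V/def2-TZVP//B3LYP-D3(BJ)/def2-SVP in the gas phase, came out 3.2 kcal/mol too small. Going from one member to the other, the barrier in electronic energy above the separated molecules at ωB97M-V/def2-TZVP//B3LYP-D3(BJ)/def2-SVP in the gas phase of the trifluoromethoxy member lies 4.7 kcal/mol above that of the difluoromethyl member.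

Now the transition states. For what comes, by bond order is meant the Wiberg bond order in the IAO basis, by charge the IAO charge, at B3LYP-D3(BJ)/def2-SVP. The group sits on C7. The next bonds to ask about are C4-C7 and O5-C9. O5-C9 and C4-C7 are about equally far along at the transition state of the difluoromethyl member. O5-C9 and C4-C7 are about equally far along at the transition state of the trifluoromethoxy member. Across the pair, the two members are about the same in the share of its change in bond order that C4-C7 has made, the share of its change in bond order that O5-C9 has made, the charge on C4 and the charge on O5, all at the transition state.

Back to the atom that carries the swap, C7. The charge on C7 at the transition state of the trifluoromethoxy member, -0.04 e, is more positive than that at the transition state of the difluoromethyl member, -0.24 e. At C9, the other end of the alkene, the calculation has 0.12 e on C9 at the transition state of the difluoromethyl member and 0.10 e on C9 at the transition state of the trifluoromethoxy member.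

Then the end of the step, the ring product against the separated partners: the reaction energy in electronic energy between the separate, relaxed molecules of the two sides at ωB97M-V/def2-TZVP//B3LYP-D3(BJ)/def2-SVP in the gas phase for the difluoromethyl member, -31.9 kcal/mol, and that for the trifluoromethoxy member, -32.5 kcal/mol, are about the same.

Back to barriers once more: the barrier in electronic energy above the separated molecules at B3LYP-D3(BJ)/def2-SVP in the gas phase for the trifluoromethoxy member, 13.8 kcal/mol, is higher than that for the difluoromethyl member, 8.3 kcal/mol.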